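Question: for the step `C1CC([C:6]#[N+:4][S-:7])C1.FC(F)(F)[C:2]#[CH:1]>>FC(F)(F)[c:2]1[c:6](C2CCC2)[n:4][s:7][cH:1]1`, where does the transition state lie, how high is it, and do the two new bonds change together or one after the other?

The answer starts from the structures. In `C1CC([C:6]#[N+:4][S-:7])C1` the carbon C6 carries a cyclobutyl group, a four-membered carbon ring, and is triple-bonded to N4. N4 bears the formal positive charge, and its other neighbour is S7, which bears the formal negative charge. So the reacting chain runs C6, N4, S7, with carbon at one end and sulfur at the other. In `FC(F)(F)[C:2]#[CH:1]` the two alkyne carbons are C2, which carries the trifluoromethyl group, and C1, which carries a hydrogen.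

The product `FC(F)(F)[c:2]1[c:6](C2CCC2)[n:4][s:7][cH:1]1` holds a five-membered ring. Reading round it gives C1, C2, C6, N4, S7 and back to C1. The cyclobutyl group on C6 and the trifluoromethyl group on C2 stand on neighbouring ring atoms, and C1 with its hydrogen is bonded to S7. Two bonds must form: C6-C2 and S7-C1. C6-N4 and C2-C1, each a triple bond on the left, are ring bonds on the right.

The step drawn here, read from left to right, is a 1,3-dipolar cycloaddition of a nitrile sulfide to an alkyne.

Several things are open. Where on the path does the transition state stand, and how high is it? Do the two new bonds change together or one after the other? Does the path run in one stage or in more?

To answer these, two conventions are needed. Here, energies are given in electronic energy at B3LYP-D3(BJ)/def2-SVP in the gas phase, unless something else is named, and a barrier is counted from the complex of the two partners. Throughout, charges are IAO charges and bond orders are Wiberg bond orders in the IAO basis.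

Now follow the path from the reactant end. The atoms to watch are the two pairs that end up bonded, C6 with C2 and S7 with C1. At 26% of the stretch of the path in which the bonds change the electronic energy at B3LYP-D3(BJ)/def2-SVP in the gas phase is 9.9 kcal/mol above the complex of the two partners, with C6-C2 at 2.42 Å (bond order 0.19), S7-C1 at 2.65 Å (0.26).

Where in that stretch is the transition state? The transition state lies at 26% of the stretch of the path in which the bonds change. Judged by how far the bond changes have come, the transition state is early.

How high is the climb? It comes out as a barrier of 9.9 kcal/mol in electronic energy above the complex of the two partners at B3LYP-D3(BJ)/def2-SVP in the gas phase. Beside it stands a barrier of 12.5 kcal/mol in electronic energy above the complex of the two partners at ωB97M-V/def2-TZVP//B3LYP-D3(BJ)/def2-SVP in the gas phase.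

The next matter is the timing of the two new bonds. C6-C2 reaches half of its change at 52% of the stretch of the path in which the bonds change, and S7-C1 reaches half of its change at 51% of that stretch.

And the number of stages? The path runs in one stage.

The same two distances are the ones to read again, now at the far side of the stretch. At 99% of the stretch of the path in which the bonds change the electronic energy at B3LYP-D3(BJ)/def2-SVP in the gas phase is 64.7 kcal/mol below the complex of the two partners, with C6-C2 at 1.50 Å (bond order 1.15), S7-C1 at 1.82 Å (1.16). At 99% of that stretch the path is not yet at its end: the energy there lies 13.8 kcal/mol above the minimum at the product end of the path. The step has a -78.5 kcal/mol reaction energy in electronic energy between the minima at the two ends of the path at B3LYP-D3(BJ)/def2-SVP in the gas phase.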